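Exam question: how high is the barrier of the step `C1CNCCC1c1c(C(c2ccccc2)c2ccccc2)[c:8](no1)[O-:6].c1c(ccc([CH2:7][Br:5])c1)F>>c1ccccc1C(c1ccccc1)c1[c:8](noc1C1CCNCC1)[O:6][CH2:7]c1ccc(F)cc1.[Br-:5]`, and how long are O6-C7 and C7-Br5 at its transition state?

What happens here is a halide displacement at carbon by an aryloxide.

The forecaster could see the structures, the bonds that change, the level and the medium, and it could see no number of the calculation. In the drawing, the substrate carries its negative charge on O6, which is bonded to ring atom C8, and the fluorobenzyl bromide carries Br5 on the methylene carbon C7. O6-C7 forms and C7-Br5 breaks. The products are a neutral molecule in which O6 bears C7, and the bromide anion.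

The forecaster expected O6 to attack C7 from the back, with bromide leaving from the opposite side. The forecaster reasoned that the charge was shared among O6, the ring nitrogen and the ring framework. It argued that this anion would be much less basic than a simple alkoxide, though reasonably reactive as a bare anion. The forecaster thought that the aromatic ring at C7 would stabilize the transition state. It judged that the para fluorine would have only a small effect. The forecaster expected a barrier higher than for a localized alkoxide and well below that of a neutral nucleophile. The forecaster pictured a somewhat early and loose transition state. It expected C7-Br5 to be stretched there and O6-C7 to remain long.

Both energies and geometries rest on a neural network potential named OrbMol v2. For the energies, the zero is the two partners' complex, with gas-phase electronic energy, where nothing else is named. This step has a 13.7 kcal/mol barrier. The blind forecast of 13.0 kcal/mol for the barrier lies 0.7 kcal/mol under the calculated value. The path was traced from one initial conformer.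

Now the geometry. The bond that breaks has C7-Br5 measuring 1.98 Å at the path's reactant end and a C7-Br5 distance of 2.45 Å in the transition structure. The forecast of 2.35 Å for C7-Br5 is 0.10 Å shorter than the calculated value.

Next come the bonding and the charges: Wiberg bond orders and charges stem from GFN2-xTB. The calculated structure has an O6-C7 bond order of 0.30 at the saddle, a C7-Br5 bond order of 0.49 and an O6-C8 bond order of 1.33. The substrate has given up charge at the saddle point, and the fluorobenzyl bromide has taken up charge at the saddle point. The optimised structure shows an angle O6-C7-Br5 of 168° in the transition state.

One distance remains. For the bond that forms, the calculation shows an O6-C7 separation of 1.45 Å at the path's end and an O6-C7 distance of 2.08 Å in the transition structure. The guess of 2.00 Å for O6-C7 is 0.08 Å shorter than the calculated value. The potential imitates ωB97M-V/def2-TZVPD.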